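`C1CC1/[CH:7]=[CH:1]/[CH:6]=[CH2:2].C/[CH:3]=[CH:8]/[N+](=O)[O-]`

The ring of reacting atoms at the saddle point holds six atoms, C7, C1, C6, C2, C8 and C3, in the reaction `C1CC1/[CH:7]=[CH:1]/[CH:6]=[CH2:2].C/[CH:3]=[CH:8]/[N+](=O)[O-]>>C[C@H:3]1[C@H:7](C2CC2)[CH:1]=[CH:6][CH2:2][C@@H:8]1[N+](=O)[O-]`. The shape of that transition state is endo, with the nitro group as the reference group. In `[CH2:2]=[CH:6]/[CH:1]=[CH:7]/C1CC1`, double bonds join C7 to C1 and C6 to C2; C7 bears the cyclopropyl group and C2 is a methylene end. In `C/[CH:3]=[CH:8]/[N+](=O)[O-]`, a double bond joins C3 to C8; C3 bears a methyl group and C8 the nitro group. Two bonds form: C2-C8 joins the methylene end to the carbon with the nitro group, and C7-C3 joins the carbon with the cyclopropyl group to the carbon with the methyl group. In the same step C1-C7, C2-C6 and C8-C3 drop to single bonds, and C6-C1 rises to a double bond. The drawn product `C[C@H:3]1[C@H:7](C2CC2)[CH:1]=[CH:6][CH2:2][C@@H:8]1[N+](=O)[O-]` keeps the cyclopropyl group on C7, the methyl group on C3 and the nitro group on C8. As drawn, from left to right, this step is a Diels-Alder reaction.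

The saddle point and the minima on both sides were optimised at B3LYP-D3(BJ)/def2-SVP. Two further levels, B3LYP-D3(BJ)/6-31G(d) and M06-2X/6-311+G(d,p), are single points on those geometries. How high is the barrier at each of the three levels? How far does the number differ from the geometry's own level to each of the other two? And what reaction energy does each level give?

Unless something else is named, barriers are counted from the separated molecules and given in electronic energy, in the gas phase, at B3LYP-D3(BJ)/def2-SVP. The shifts come ahead of the barriers, starting with the level that shares its functional with the geometry's own. Going from B3LYP-D3(BJ)/def2-SVP to B3LYP-D3(BJ)/6-31G(d)//B3LYP-D3(BJ)/def2-SVP, in electronic energy in the gas phase, moves the barrier, counted from the separated molecules, by 0.2 kcal/mol: the two values count as about the same. The other single-point level differs in both functional and basis set. Going from B3LYP-D3(BJ)/def2-SVP to M06-2X/6-311+G(d,p)//B3LYP-D3(BJ)/def2-SVP, in electronic energy in the gas phase, raises the barrier, counted from the separated molecules, by 2.5 kcal/mol. Now the barriers themselves, with the geometry's own level at the head and the others in the same order. On the geometries optimised at B3LYP-D3(BJ)/def2-SVP, the saddle point's and those of the minima on both sides, the barrier in electronic energy above the separated molecules in the gas phase comes to 12.2 kcal/mol at B3LYP-D3(BJ)/def2-SVP, 12.0 kcal/mol at B3LYP-D3(BJ)/6-31G(d) and 14.7 kcal/mol at M06-2X/6-311+G(d,p).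

Now the reaction energies, in the same order of levels. The calculation arrives at a -43.8 kcal/mol reaction energy between the separate, relaxed molecules of the two sides, in electronic energy at B3LYP-D3(BJ)/def2-SVP in the gas phase. Next comes a -43.5 kcal/mol reaction energy between the separate, relaxed molecules of the two sides, in electronic energy at B3LYP-D3(BJ)/6-31G(d)//B3LYP-D3(BJ)/def2-SVP in the gas phase. The remaining single point gives a -47.5 kcal/mol reaction energy between the separate, relaxed molecules of the two sides, in electronic energy at M06-2X/6-311+G(d,p)//B3LYP-D3(BJ)/def2-SVP in the gas phase.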